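Question: how high is the barrier of the step `C(/C(c1cc(CN2CCC(CC2)O)c([c:5]c1OC[CH:2]=[CH2:3])OCC=C)=O)=C\c1ccc(Cl)cc1Cl>>c12[c:5]([CH2:3][CH:2]CO2)c(OCC=C)c(cc1C(/C=C/c1ccc(cc1Cl)Cl)=O)CN1CCC(CC1)O`, and how long is the forming bond at its transition state?

C5 is the ring carbon drawn as the radical centre, and it bears no hydrogen. Both ring neighbours of C5 carry an allyloxy oxygen. One step further round the ring on either side stand the ketone and the aminomethyl group. C2 and C3 are the alkene carbons of one allyl group, and C3 is its terminal methylene. One bond forms, C3-C5. In the product C2-C3 drops to a single bond, C2 is the radical carbon, and a new ring is fused to the benzene ring. In kind, the step is an attack of an aryl radical on an allyl group that closes a six-membered ring.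

The forecaster reasoned that an aryl radical would be very reactive. It expected a strongly exothermic closure and an early transition state with a long forming bond. The ring constraint should pull that bond slightly shorter than in an open addition. The forecaster thought the tether would make the terminal carbon harder to reach. Freezing the rotation about the aryl-oxygen bond should add a further cost to the free energy.

In the reactant the alkene shows C2-C3 of length 1.32 Å at the start of the path. The transition state has C3-C5 measuring 2.27 Å at the saddle point and C2-C3 at 1.35 Å at the transition state. For the forming bond, the forecast of 2.32 Å for C3-C5 turned out 0.05 Å too long. The product has C3-C5 of length 1.51 Å at the product end of the path and C2-C3 at 1.48 Å at the product end.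

Now the energies. In what follows, barriers start from the minimum at the start of the path, as gas-phase free energy (low modes treated after Grimme, 1 atm and 298 K). Behind the energies and structures stands OrbMol v2 (a neural network potential). The calculation assigns this closure a barrier that comes to 9.6 kcal/mol. The blind guess of 8.5 kcal/mol for the barrier came out 1.1 kcal/mol too low. For the step as a whole, the calculation finds a -33.5 kcal/mol reaction energy between the path's two minima. The path was traced from a single starting conformer. The potential imitates ωB97M-V in def2-TZVPD.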